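`C[S:8]CC1OCCO1.CO[CH2:9][Br:5]`

Look at the reacting atoms before anything else. S8 carries a methyl group and a methylene group. That methylene group leads on to a five-membered ring holding two oxygens. Both oxygens are bonded to the ring carbon that carries the methylene. C9 bears two hydrogens and stands between a methoxy oxygen and Br5. Drawn out: `C[S:8]CC1OCCO1.CO[CH2:9][Br:5]>>CO[CH2:9][S@+:8](C)CC1OCCO1.[Br-:5]`. As drawn, from left to right, this step is a bimolecular alkylation of a sulfide by an alkyl halide to a sulfonium salt. S8-C9 forms and C9-Br5 breaks, and two neutral molecules on the left become a cation and a bromide anion on the right.

Before any numbers, here is what a forecaster expected from these structures alone. The forecaster reasoned that the methoxy oxygen should push lone-pair density into C9 during the loss of Br5. It expected that help to steady a partly cationic saddle point. The forecaster judged that such a carbon should react far more readily than the carbon of a plain primary bromide. It thought that bromide should leave easily and that the medium should solvate it well. The forecaster assumed that the ring on the sulfide arm should have little electronic effect. It concluded that the barrier should stay under that of a plain primary bromide. For the overall energy, the forecaster reasoned that the oxygen next to the new sulfonium centre should help the product and that the medium should help the bromide. It argued that making charge should cost energy and that the new carbon-sulfur bond should be weaker than the lost carbon-bromine bond. The forecaster concluded that the step should release energy.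

Now the numbers, starting from the bare saddle point. What follows is electronic energy at ωB97M-V/def2-TZVP on geometries from B3LYP-D3(BJ)/ma-def2-SVP (with p functions on hydrogen) in a conductor-like polarizable continuum model of acetonitrile wherever nothing else is named, with each barrier counted from the separated molecules; the geometries were optimised in that medium too. The calculation puts the saddle point at a barrier of 7.3 kcal/mol in electronic energy above the separated molecules at ωB97M-V/def2-TZVP//B3LYP-D3(BJ)/ma-def2-SVP (with p functions on hydrogen) in a conductor-like polarizable continuum model of acetonitrile. As to the climb, the blind forecast of 12.0 kcal/mol for the barrier in electronic energy above the separated molecules at ωB97M-V/def2-TZVP//B3LYP-D3(BJ)/ma-def2-SVP (with p functions on hydrogen) in a conductor-like polarizable continuum model of acetonitrile came out 4.7 kcal/mol too high.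

Next, walk through the kinds of energy one at a time. Zero-point energy brings a barrier of 7.6 kcal/mol in electronic energy with zero-point energy above the separated molecules at ωB97M-V/def2-TZVP//B3LYP-D3(BJ)/ma-def2-SVP (with p functions on hydrogen) in a conductor-like polarizable continuum model of acetonitrile. The enthalpy of activation is the heat content of the saddle point minus that of the separated molecules, with zero-point and thermal energy counted in. The saddle point then shows a barrier of 8.1 kcal/mol in enthalpy above the separated molecules at ωB97M-V/def2-TZVP//B3LYP-D3(BJ)/ma-def2-SVP (with p functions on hydrogen) in a conductor-like polarizable continuum model of acetonitrile. Free energy brings a barrier of 17.9 kcal/mol in free energy (harmonic, 1 atm) above the separated molecules at ωB97M-V/def2-TZVP//B3LYP-D3(BJ)/ma-def2-SVP (with p functions on hydrogen) in a conductor-like polarizable continuum model of acetonitrile. Treating the low modes gives a barrier of 19.8 kcal/mol in free energy (low modes after Grimme, 1 atm) above the separated molecules at ωB97M-V/def2-TZVP//B3LYP-D3(BJ)/ma-def2-SVP (with p functions on hydrogen) in a conductor-like polarizable continuum model of acetonitrile. At the other standard state, the harmonic treatment has a barrier of 16.0 kcal/mol in free energy (harmonic, 1 M) above the separated molecules at ωB97M-V/def2-TZVP//B3LYP-D3(BJ)/ma-def2-SVP (with p functions on hydrogen) in a conductor-like polarizable continuum model of acetonitrile. The low-mode treatment at that standard state comes to a barrier of 17.9 kcal/mol in free energy (low modes after Grimme, 1 M) above the separated molecules at ωB97M-V/def2-TZVP//B3LYP-D3(BJ)/ma-def2-SVP (with p functions on hydrogen) in a conductor-like polarizable continuum model of acetonitrile.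

Now hold the geometries still and change the method. On the geometries optimised at B3LYP-D3(BJ)/ma-def2-SVP (with p functions on hydrogen), the saddle point's and those of the minima on both sides, the barrier in electronic energy above the separated molecules in a conductor-like polarizable continuum model of acetonitrile comes to 2.6 kcal/mol at B3LYP-D3(BJ)/ma-def2-SVP (with p functions on hydrogen), 3.4 kcal/mol at B3LYP-D3(BJ)/def2-TZVP, 8.2 kcal/mol at M06-2X/def2-TZVP and 7.3 kcal/mol at ωB97M-V/def2-TZVP.

The medium goes last, with the geometries kept. Going from the gas phase to a conductor-like polarizable continuum model of dichloromethane at B3LYP-D3(BJ)/ma-def2-SVP (with p functions on hydrogen), both on the geometries optimised in a conductor-like polarizable continuum model of acetonitrile, in electronic energy, lowers the barrier, counted from the separated molecules, by 11.7 kcal/mol. For the medium of the geometries, going from the gas phase to a conductor-like polarizable continuum model of acetonitrile at B3LYP-D3(BJ)/ma-def2-SVP (with p functions on hydrogen), both on the geometries optimised in a conductor-like polarizable continuum model of acetonitrile, in electronic energy, lowers the barrier, counted from the separated molecules, by 13.2 kcal/mol. With the third continuum, going from the gas phase to a conductor-like polarizable continuum model of water at B3LYP-D3(BJ)/ma-def2-SVP (with p functions on hydrogen), both on the geometries optimised in a conductor-like polarizable continuum model of acetonitrile, in electronic energy, lowers the barrier, counted from the separated molecules, by 13.4 kcal/mol.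

Where does the step lead? The path ends with a reaction energy of -2.8 kcal/mol in electronic energy between the minima at the two ends of the path at ωB97M-V/def2-TZVP//B3LYP-D3(BJ)/ma-def2-SVP (with p functions on hydrogen) in a conductor-like polarizable continuum model of acetonitrile. The optimisation level gives a reaction energy of -2.5 kcal/mol in electronic energy between the minima at the two ends of the path at B3LYP-D3(BJ)/ma-def2-SVP (with p functions on hydrogen) in a conductor-like polarizable continuum model of acetonitrile. The step also has a reaction energy of -3.0 kcal/mol in electronic energy between the separate, relaxed molecules of the two sides at ωB97M-V/def2-TZVP//B3LYP-D3(BJ)/ma-def2-SVP (with p functions on hydrogen) in a conductor-like polarizable continuum model of acetonitrile. The blind forecast of -8.0 kcal/mol for the reaction energy in electronic energy between the separate, relaxed molecules of the two sides at ωB97M-V/def2-TZVP//B3LYP-D3(BJ)/ma-def2-SVP (with p functions on hydrogen) in a conductor-like polarizable continuum model of acetonitrile came out 5.0 kcal/mol too low.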